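`FC(F)[C:3](=[CH2:9])[N-:1][N+:7]#[C:2]c1ccccc1>>FC(F)[C:3]1=[N:1][N:7]=[C:2](c2ccccc2)[CH2:9]1`

`FC(F)(F)[C:3](=[CH2:9])[N-:1][N+:7]#[C:2]c1ccccc1>>FC(F)(F)[C:3]1=[N:1][N:7]=[C:2](c2ccccc2)[CH2:9]1`

As drawn, from left to right, either reaction is a 1,5-electrocyclisation of an N-vinyl nitrile imine.

The single change between the two structures stands on C3: the difluoromethyl member carries a difluoromethyl group there and the trifluoromethyl member a trifluoromethyl group, with a third fluorine in the place of the hydrogen. Everything else in the two drawings is the same. Each reactant is an open chain of five atoms with a phenyl ring at one end. C9 is a methylene end, double-bonded to C3. C3 is bonded to N1, which bears the negative charge. N1 is bonded to N7, which bears the positive charge, and N7 is triple-bonded to C2, the carbon that carries the phenyl ring.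

In both reactions the two ends of the chain join: C2-C9 forms, and this new bond closes a five-membered ring of C2, N7, N1, C3 and C9. As drawn, no bond breaks. Along the chain, N1-C3 rises to a double bond, C3-C9 drops to a single bond, and C2-N7 drops from a triple to a double bond.

The changed group stands on C3, an atom that keeps its three neighbours from start to end, and C3 is bonded to C9, one end of the new bond. Each product is a neutral ring with C9 as its methylene group, between C2 and C3, the phenyl ring on C2 and the member's own fluorinated group on C3.

The two barriers have one kind of zero: the reactant at its lowest located minimum; each structure is the one optimised in the gas phase, and the solvent model is laid on it by a single point; which barrier is the lower is said only for gaps over 1.0 kcal/mol; the barriers are told in electronic energy, all of them at B3LYP-D3(BJ)/def2-SVP.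

The difluoromethyl member's barrier stands at 18.2 kcal/mol and the trifluoromethyl member's at 19.3 kcal/mol in the gas phase; between the two lies a gap of 1.1 kcal/mol, the difluoromethyl member being the lower.

In a conductor-like polarizable continuum model of toluene one finds a barrier of 17.9 kcal/mol for the difluoromethyl member and of 18.4 kcal/mol for the trifluoromethyl member; at 0.5 kcal/mol apart the two are too close to call.

The change from the gas phase to the conductor-like model of toluene moves the difluoromethyl member's barrier by -0.3 kcal/mol and the trifluoromethyl member's by -0.9 kcal/mol; with its sign, as the trifluoromethyl member's barrier less the difluoromethyl member's, the gap reads +1.1 kcal/mol and then +0.5 kcal/mol: a move of 0.6 kcal/mol.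

Taking the counted pairs of the class together, 86 pairs of 59 reactions, the same change of medium moves a barrier by 0.3 kcal/mol in the median and a pair's gap by 0.2 kcal/mol, sizes without sign; eight of ten gaps move by 0.4 kcal/mol or less; 41 of the pairs have a gap that is called in the gas phase: in the conductor-like model of toluene the order is kept in 32 of these, turned round in none and too close to call in 9; this pair is among those counted.

With a further pair of the class in view, the estimate of the gap in the conductor-like model of toluene is the gap in the gas phase, to within 0.4 kcal/mol in eight cases of ten; the barriers themselves move somewhat further: 0.3 kcal/mol in the median against 0.2 kcal/mol, less than twice as far; what is counted is how the change of medium carries through a pair, not the error of the continuum model.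

This pair's gap moves by 0.6 kcal/mol, beyond the 0.4 kcal/mol that eight of ten keep; the order of the two is called in the gas phase and too close to call in the conductor-like model of toluene.

How often such an estimate holds was counted on some computed cases of the class; for further cases it may hold less often.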